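`CCC[CH2:7][CH2:4][N+:9](C)(C)[O-:1]`

Two methyl groups sit on the nitrogen and a propyl chain sits on the reacting carbon C7 in the step `CCC[CH2:7][CH2:4][N+:9](C)(C)[O-:1]>>CCC[CH:7]=[CH2:4].C[N:9](C)[OH:1]`. As drawn, from left to right, this step is a Cope elimination. The reactant is an amine oxide: N9 bears a formal positive charge and is bonded to O1, which bears a formal negative charge, and to C4, the end carbon of the pentyl chain. C7 is the next carbon along that chain and holds H7. H7 leaves C7 and passes to O1: the H7-C7 bond breaks and the H7-O1 bond forms. The C4-N9 bond breaks as well, and the molecule parts in two. The C7-C4 bond rises to a double bond. One product is pentene, with its double bond at the chain end. The other is dimethylhydroxylamine, neutral at N9, with the former H7 on O1. The zero of every barrier is the reactant at its lowest located minimum; all barriers rest on electronic energies from B3LYP-D3(BJ)/def2-SVP; a solvent model enters by single points alone, on the geometries optimised in the gas phase. For this step a barrier of 19.7 kcal/mol in the gas phase stands beside one of 22.3 kcal/mol in a conductor-like polarizable continuum model of toluene: the change of medium shifts the barrier by +2.6 kcal/mol. Among the steps counted for the class, 73 in all, eight of ten shifts lie from +1.4 kcal/mol to +3.0 kcal/mol, around a median of +2.4 kcal/mol; this step, itself counted, lies within that span. As for a further step of this class, the class's rule gives that step's barrier in the conductor-like model of toluene as the one in the gas phase plus 2.4 kcal/mol; the margin that goes with the estimate is 1.0 kcal/mol (so far does the span reach from its median); the margin is as wide as the shift scatters in the class and says nothing of a model's accuracy. Carried out on this step, the rule gives 19.7 kcal/mol plus 2.4 kcal/mol, that is 22.1 kcal/mol; the calculation in the conductor-like model of toluene gives 22.3 kcal/mol, and that leaves 0.2 kcal/mol, inside the margin; had nothing been added, 2.6 kcal/mol would lie between the two. With the geometries unchanged, a better level, ωB97M-V/def2-TZVP, gives this step a gas-phase barrier of 27.8 kcal/mol.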